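Start with the drawing, `N#C[C:7]#[N+:8][O-:3].C[C:6](c1ncco1)=[S:9]>>C[C@:6]1(c2ncco2)[O:3][N:8]=[C:7](C#N)[S:9]1`. Two bonds have to be made, C7-S9 and O3-C6, and no bond breaks. S9-C6 drops to a single bond. C7-N8 is drawn triple on the left and double on the right. The product, `C[C@:6]1(c2ncco2)[O:3][N:8]=[C:7](C#N)[S:9]1`, carries a new five-membered ring. As drawn, from left to right, this step is a 1,3-dipolar cycloaddition of a nitrile oxide to a thiocarbonyl group. Partner A is `N#C[C:7]#[N+:8][O-:3]`, which bears O3, C7 and N8, and partner B is `C[C:6](=[S:9])c1ncco1`, which bears C6 and S9.

Now the neighbours of the reacting atoms. C7 carries the cyano group. C6 carries a methyl group and an oxazole ring, and in the product it is a stereocentre bonded to O3 and S9. A chemist holding this drawing has several open questions. Do the two new bonds form at one pace? Which partner hands electrons to the other? What does it cost to bend each molecule into shape, and how high is the climb?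

By bond order is meant the Wiberg bond order in the IAO basis, by charge the IAO charge, at B3LYP-D3(BJ)/def2-SVP. The optimised saddle point has C7-S9 at 2.36 Å and O3-C6 at 2.60 Å at the transition state. For comparison, the finished ring has a C7-S9 distance of 1.77 Å at the product end of the path and an O3-C6 distance of 1.46 Å. Back at the saddle point, the new bonds appear as C7-S9 with a bond order of 0.32 at the transition state and O3-C6 with a bond order of 0.12. Among the bonds the partners bring along, the same structure shows C7-N8 with a bond order of 1.99, S9-C6 with a bond order of 1.56 and N8-O3 with a bond order of 1.47. Measured as progress, C7-S9 has covered 31% of the way to its product bond order, and O3-C6 has covered 14% of the way to its product bond order. Along the path O3-C6 lags behind C7-S9. How many stages are there, and where does the saddle point lie between the two ends? The path has a single stage, and this is an early transition state.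

Next, the flow of electrons between the molecules. Partner B has given up 0.10 e of charge at the transition state, and partner A has taken up 0.10 e of charge at the transition state.

That leaves the cost of getting there. For the energies, here the level is ωB97M-V/def2-TZVP//B3LYP-D3(BJ)/def2-SVP in the gas phase, energies are told in free energy (harmonic, 1 atm) and a barrier is measured from the separated molecules, save where something else is named. Bending comes first, and the electronic distortion energy of partner B at B3LYP-D3(BJ)/def2-SVP in the gas phase, 3.4 kcal/mol, is smaller than that of partner A, 15.0 kcal/mol. Set against that bending bill, the calculation finds an electronic interaction energy of -14.8 kcal/mol between the two distorted partners at the transition state at B3LYP-D3(BJ)/def2-SVP in the gas phase.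

How high is the climb itself? The computed step has a barrier that comes to 18.2 kcal/mol above the separated molecules, in free energy (harmonic, 1 atm) at ωB97M-V/def2-TZVP//B3LYP-D3(BJ)/def2-SVP in the gas phase.

And where does the step end? The calculation closes it with a reaction energy of -30.1 kcal/mol between the separate, relaxed molecules of the two sides, in free energy (harmonic, 1 atm) at ωB97M-V/def2-TZVP//B3LYP-D3(BJ)/def2-SVP in the gas phase.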